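A: Take the drawing first: `C[C@]12CCCC([C@@H]1C(C=C([C@@H]2/[CH:10]=[N:9]\c1ccc(F)cc1)C)=O)(C)C.[C@H]1(CCC[N:4]1/[CH:5]=[CH:1]/C)[C:6](=O)[OH:3]>>Fc1ccc(cc1)[NH:9][C@@H:10]([C@@H:1](C)/[CH:5]=[N+:4]1/CCC[C@H]1[C:6](=O)[O-:3])[C@H]1C(C)=CC(=O)[C@@H]2[C@]1(C)CCCC2(C)C`. C10 bears one hydrogen and hangs on a ring carbon flanked by the methyl-bearing alkene carbon and a quaternary carbon. N9 carries the para-fluorophenyl ring. C1 carries a methyl group and is double-bonded to C5, and C5 sits on N4, the nitrogen of the proline ring. The acid group, with O3 bearing H3, stands on the ring carbon next to N4.

B: And what changes between the two sides?

A: In kind, the step is an addition of a proline enamine to an imine. Two bonds form, C10-C1 and N9-H3, and H3-O3 breaks. C5-C1 and C10-N9 fall to single bonds and N4-C5 turns into a double bond. In the product, N4 carries a formal positive charge and O3 a formal negative one.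

B: How high is the saddle point, then? Which kind of energy does that height refer to, and where does the count begin?

A: One convention for all of this: gas-phase electronic energy is meant, counted from the separate molecules, unless noted. A neural network potential named OrbMol v2 provided structures and energies. The computation finds an 11.0 kcal/mol barrier in electronic energy above the separated molecules. The path started from a single initial conformer.

B: That is the bare electronic energy. What happens to the figure when vibrations enter?

A: The treatment of low modes after Grimme gives each vibration an entropy between that of a harmonic oscillator and that of a free rotor, the softer vibrations closer to the rotor, while zero-point energy and enthalpy stay harmonic. Free energy (Grimme's treatment of low modes, 1 atm and 298 K) in place of electronic energy raises the barrier counted from the separated molecules by 18.2 kcal/mol. The saddle point then stands at a 29.2 kcal/mol barrier in free energy above the separate molecules.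

B: Where else can the count begin? The two partners also form a bound minimum.

A: Counting from the two partners' complex instead of the isolated molecules puts 15.0 kcal/mol on the electronic barrier. That count comes to a 26.0 kcal/mol barrier in electronic energy above the complex of the two partners. Its free-energy counterpart is a 28.9 kcal/mol barrier in free energy above the complex of both partners.

B: And where does the step lead?

A: This step has a reaction energy of 11.6 kcal/mol in electronic energy between the two end minima (the zero here is the complex, not the isolated molecules). The potential approximates ωB97M-V in def2-TZVPD. To match DFT on similar steps, the energy of the saddle point was lowered by three tenths of a kcal/mol.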